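`COC(=O)c1ccc([C@@H:1]2[CH2:4][C:7](C(F)(F)F)=[N:9]2)cc1>>COC(=O)c1ccc(/[CH:1]=[N:9]/[C:7](C(F)(F)F)=[CH2:4])cc1`

`CO[C@H:1]1[CH2:4][C:7](C(F)(F)F)=[N:9]1>>CO/[CH:1]=[N:9]/[C:7](C(F)(F)F)=[CH2:4]`

The two reactions shown share their class: either one, taken from left to right as drawn, is a four-electron ring opening of a 1-azetine.

Both reactions share one core: on the left-hand side, a four-membered ring of three carbon atoms and one nitrogen atom, with one carbon-nitrogen double bond and a trifluoromethyl group on the carbon of that double bond. In both members the ring atoms carry the labels C1, C4, C7 and N9: C7 is doubly bonded to N9 and bears the trifluoromethyl group, C4 is a methylene carbon between C1 and C7, and C1 is bonded to N9, one hydrogen and the varied group. On the right-hand side of each reaction stands an open chain, with C1, N9, C7 and C4 linked in that order and C4 as a terminal methylene carbon. C4-C1 breaks, and the ring is gone. N9-C1 rises to a double bond, C4-C7 rises to a double bond, and C7-N9 drops to a single bond.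

The one group that is changed is the substituent on C1. In the 4-(methoxycarbonyl)phenyl member it is a benzene ring bonded to C1 through a ring carbon, with the methoxycarbonyl group on the ring carbon opposite that attachment. In the methoxy member it is a methoxy group, bonded to C1 through its oxygen. C1 is one end of C4-C1 on the left-hand side and one end of the double bond to N9 on the right-hand side, so on both sides the group is on an atom whose bonds change.

The level B3LYP-D3(BJ)/def2-SVP and electronic energy are common to the four reaction energies; reaction energies are ranked with their signs, the more negative being the lower, and not ranked at 1.0 kcal/mol or less apart; a reaction energy is, for both members, the difference between the reactant and the product, each at its lowest located minimum, left-hand side subtracted from right-hand side; the same structures, those optimised in the gas phase, are used in both media.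

For the reaction energy in the gas phase the calculation returns -14.6 kcal/mol for the 4-(methoxycarbonyl)phenyl member and -21.1 kcal/mol for the methoxy member; the methoxy member's reaction energy is the lower of the two, by 6.5 kcal/mol.

The 4-(methoxycarbonyl)phenyl member has a reaction energy of -13.6 kcal/mol in a conductor-like polarizable continuum model of toluene, the methoxy member one of -20.2 kcal/mol; the difference comes to 6.6 kcal/mol, and the lower value belongs to the methoxy member.

On paper, the methoxy member's reaction forwards and the 4-(methoxycarbonyl)phenyl member's backwards add up to an exchange, whose energy is the methoxy member's reaction energy less the 4-(methoxycarbonyl)phenyl member's.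

The step from the gas phase to the conductor-like model of toluene changes the reaction energy of the 4-(methoxycarbonyl)phenyl member by +1.0 kcal/mol and that of the methoxy member by +0.9 kcal/mol: the difference goes from -6.5 kcal/mol to -6.6 kcal/mol, a change of 0.1 kcal/mol.

Within the class (313 counted pairs from 264 reactions), signs aside, the median is 0.5 kcal/mol for a reaction energy's shift and 0.2 kcal/mol for a difference's change, and 0.5 kcal/mol bounds the change in eight pairs out of ten; a lower member is named in the gas phase in 232 pairs; in the conductor-like model of toluene that member stays lower in 225, gives way in none, and the call is too close in 7; this pair was itself counted.

In the case of one more pair from this class, take the difference as it stands in the gas phase and use that value in the conductor-like model of toluene: eight pairs out of ten stay within 0.5 kcal/mol; the lower member stays the lower in 225 of 232 pairs that can be ranked; one reaction energy alone shifts by 0.5 kcal/mol in the median, at least double the 0.2 kcal/mol of a difference; the counts compare one setting with the other and give no verdict on the continuum model.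

This pair: a change of 0.1 kcal/mol in the difference, within the 0.5 kcal/mol that covers eight pairs in ten; and the methoxy member keeps the lower reaction energy from the gas phase to the conductor-like model of toluene.

How often such an estimate holds was counted on some computed cases of the class; for further cases it may hold less often.

B3LYP-D3(BJ)/def2-SVP puts the gas-phase reaction energies too low: on the same geometries ωB97M-V/def2-TZVP gives -7.6 kcal/mol for the 4-(methoxycarbonyl)phenyl member and -15.1 kcal/mol for the methoxy member.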